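In `C[C:2](Cl)=[CH2:7]` the alkene carbon C2 bears a chlorine and a methyl group, while C7 is a methylene end. In `Clc1ccc([C:6](=[O:4])[O:8][OH:1])cc1` the carbonyl carbon C6 carries O4 as its double-bonded oxygen and O8 as its single-bonded one, and O8 is joined to O1, which holds H1. The reaction as drawn is `C[C:2](Cl)=[CH2:7].Clc1ccc([C:6](=[O:4])[O:8][OH:1])cc1>>C[C@@:2]1(Cl)[CH2:7][O:1]1.Clc1ccc([C:6]([OH:4])=[O:8])cc1`: C7-O1, C2-O1 and H1-O4 form, while O1-H1 and O1-O8 break. As drawn, C2-C7 and C6-O4 drop to single bonds and O8-C6 rises to a double bond. The products are the epoxide `C[C@@]1(Cl)CO1` and the acid `O=C(O)c1ccc(Cl)cc1`.

The varied group stands on C6: 4-chlorophenyl in this peroxy acid, cyclopentyl in `[O:4]=[C:6]([O:8][OH:1])C1CCCC1`. C6 stands next to O4 and O8, and both of these oxygens gain or lose a bond; the alkene partner is common to both members.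

The forecaster reasoned that an aryl ring conjugated with the carbonyl and depleted by its chlorine should make the transferred oxygen a stronger electrophile. A cyclopentyl group was expected to donate density to the carbonyl and to make that oxygen less electrophilic. The forecaster expected the chlorine-bearing alkene to make the reaction sensitive to this difference. It expected the 4-chlorophenyl member to have the lower barrier, and it guessed a size for the gap.

Unless something else is named, an energy here is an electronic energy at ωB97M-V/def2-TZVP on geometries from B3LYP-D3(BJ)/def2-SVP in the gas phase, and a barrier is counted from the separated molecules. The blind forecast that the 4-chlorophenyl member would have the lower barrier holds: the barrier in electronic energy above the separated molecules at ωB97M-V/def2-TZVP//B3LYP-D3(BJ)/def2-SVP in the gas phase for the 4-chlorophenyl member, 24.9 kcal/mol, is lower than that for the cyclopentyl member, 27.2 kcal/mol. On the size of the gap, the blind forecast of 2.5 kcal/mol for the gap by which the 4-chlorophenyl member would lie below the other, both barriers taken in electronic energy above the separated molecules at ωB97M-V/def2-TZVP//B3LYP-D3(BJ)/def2-SVP in the gas phase, came out 0.2 kcal/mol too large, which counts as a hit. Stated from one member to the other, the barrier in electronic energy above the separated molecules at ωB97M-V/def2-TZVP//B3LYP-D3(BJ)/def2-SVP in the gas phase of the cyclopentyl member lies 2.3 kcal/mol above that of the 4-chlorophenyl member.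

The bond orders are of Wiberg's kind, in the IAO basis, at B3LYP-D3(BJ)/def2-SVP. The optimised structure has lengths of 1.92 Å for C7-O1 and 2.25 Å for C2-O1 and 1.62 Å for H1-O4 and 1.02 Å for O1-H1 and 1.85 Å for O1-O8 at the transition state of the 4-chlorophenyl member. Beside it stands a saddle point with lengths of 1.89 Å for C7-O1 and 2.26 Å for C2-O1 and 1.61 Å for H1-O4 and 1.02 Å for O1-H1 and 1.87 Å for O1-O8 at the transition state of the cyclopentyl member. O8 stands on C6, and the next bond to ask about is O1-O8. Here at the transition state of the 4-chlorophenyl member, O1-O8 is further along than H1-O4, and at the transition state of the cyclopentyl member, H1-O4 is less advanced than O1-O8. O4 also stands on C6, and the proton comes up next: at the transition state of the 4-chlorophenyl member, H1-O4 and O1-H1 are about equally far along, and H1-O4 and O1-H1 are about equally far along at the transition state of the cyclopentyl member. Then come the alkene carbons, where at the transition state of the 4-chlorophenyl member, C2-O1 is less advanced than C7-O1, and at the transition state of the cyclopentyl member, C7-O1 is further along than C2-O1. At C7, at the transition state of the cyclopentyl member, O1-O8 and C7-O1 are about equally far along. Across the whole set of bonds, the two members are about the same in the C2-O1 distance, the H1-O4 distance, the O1-H1 distance, the O1-O8 distance, the mean share of their change in bond order that the several forming and breaking bonds have made and the synchronicity, all at the transition state. On the position along the path, the transition state is early in both members. At the end of the step, the reaction energy in electronic energy between the separate, relaxed molecules of the two sides at ωB97M-V/def2-TZVP//B3LYP-D3(BJ)/def2-SVP in the gas phase for the cyclopentyl member, -49.6 kcal/mol, is higher than that for the 4-chlorophenyl member, -51.0 kcal/mol. For comparison, the barrier in electronic energy above the separated molecules at B3LYP-D3(BJ)/def2-SVP in the gas phase for the cyclopentyl member, 14.2 kcal/mol, is higher than that for the 4-chlorophenyl member, 13.0 kcal/mol.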